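`C[C:8]#[N+:7][S-:2].C[CH:6]=[O:1]`

You see a methyl group on C8, and a methyl group with one hydrogen on C6, in `C[C:8]#[N+:7][S-:2].C[CH:6]=[O:1]>>C[C:8]1=[N:7][S:2][O:1][C@H:6]1C`. The step drawn here, read from left to right, is a 1,3-dipolar cycloaddition of a nitrile sulfide to a carbonyl group. This way round is one of two ways in which these two partners could add; calculation alone does not settle which way such partners take in an experiment. What are the two molecules on the left? You have the nitrile sulfide `C[C:8]#[N+:7][S-:2]`, with a formal plus charge on N7 and a formal minus charge on the terminal S2, and acetaldehyde `C[CH:6]=[O:1]`, in which C6 is double-bonded to O1. What stands on the right? The product `C[C:8]1=[N:7][S:2][O:1][C@H:6]1C` is one five-membered ring with two carbons, one nitrogen, one sulfur and one oxygen, and it carries no formal charges. Which bonds are new? C8-C6 forms, and S2-O1 closes the ring. Which bonds are gone? None breaks outright: C6-O1 drops to a single bond, and C8-N7, triple on the left, drops to a double bond. And C6? It now bears methyl, hydrogen, O1 and C8, and it is drawn as a stereocentre with one configuration.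

By reaction energy is meant the difference between the separate, relaxed molecules of the two sides; only the level of the energy changes: the geometries are those of B3LYP-D3(BJ)/def2-SVP; the comparison is of electronic energies in the gas phase. This step's reaction energy is -8.4 kcal/mol at B3LYP/def2-SVP and -14.5 kcal/mol at B3LYP-D3(BJ)/def2-SVP, a shift of -6.1 kcal/mol. Within the class, over 63 counted steps, the shift has a median of -7.3 kcal/mol, eight of ten from -9.4 kcal/mol to -5.6 kcal/mol; not among those counted, this step lies inside that span. On a further step of the class, take 7.3 kcal/mol off the value at B3LYP/def2-SVP, and the result estimates its reaction energy at B3LYP-D3(BJ)/def2-SVP, allowing 2.1 kcal/mol, as far as that span reaches from the median; what the margin covers is the shift's spread among the counted steps, not the error of either level. On this step: -8.4 kcal/mol less 7.3 kcal/mol gives -15.7 kcal/mol; at B3LYP-D3(BJ)/def2-SVP the calculation gives -14.5 kcal/mol; 1.2 kcal/mol apart, inside the margin. This step's reaction energy is better taken from ωB97M-V/def2-TZVP, which on the same geometries gives -24.9 kcal/mol.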